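`C[S@:9](=[O:6])[C:1](C)(C)[CH2:4]CC=O`

The sulfur S9 of the reactant carries a methyl group and the oxygen O6, is drawn with a defined configuration, and is bonded to C1, a carbon that also bears two methyl groups. Next to C1 stands the methylene carbon C4, which holds H4, a second hydrogen and a chain made of one methylene group and an aldehyde group. The step as drawn is `C[S@:9](=[O:6])[C:1](C)(C)[CH2:4]CC=O>>C[S:9][OH:6].C[C:1](C)=[CH:4]CC=O`. The step drawn here, read from left to right, is a sulfoxide syn elimination. The oxygen O6 takes up H4 from C4: the O6-H4 bond forms and the C4-H4 bond breaks. In the same step the C1-S9 bond breaks. The C4-C1 bond rises to a double bond, and the S9-O6 bond drops to a single bond. The products are `C[S:9][OH:6]`, in which S9 now bears the methyl group and a hydroxyl group built from O6 and the former H4, and `C[C:1](C)=[CH:4]CC=O`, an alkene whose C1 bears two methyl groups and whose C4 bears one hydrogen and the aldehyde chain. On geometries from B3LYP-D3(BJ)/def2-SVP throughout: electronic energies in the gas phase, with barriers from the reactant at its lowest located minimum. From B3LYP/def2-SVP to B3LYP-D3(BJ)/def2-SVP this step's barrier goes from 21.9 kcal/mol to 22.2 kcal/mol: by +0.3 kcal/mol. In its class the 121 steps computed alike have a median move of +1.0 kcal/mol; eight of ten are found in the span from +0.1 kcal/mol to +2.1 kcal/mol: this step lies inside that span. The class moves by +1.0 kcal/mol in the median, by less than its allowance; on a single step the median may help or not; take what B3LYP/def2-SVP gives for the barrier of a next step computed alike, add the class's median, and the result estimates the B3LYP-D3(BJ)/def2-SVP barrier within an allowance of 1.1 kcal/mol: no fewer than eight of ten counted steps lay within the allowance. If nothing is added, this step's barrier at B3LYP/def2-SVP is 0.3 kcal/mol off the one at B3LYP-D3(BJ)/def2-SVP; the median puts the sum at 22.9 kcal/mol, a distance of 0.7 kcal/mol: within the allowance; here the barrier at B3LYP/def2-SVP taken as it is lies nearer than the sum. This step is not among the 121 steps counted. With the geometries unchanged, a better level, ωB97M-V/def2-TZVP, gives this step a barrier of 34.6 kcal/mol.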